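Notes to self, starting structures up front. `C=[CH2:12]` meets `ON(O)[C:6](O)=[O:4]` and ends as `C=[CH:12][C:6](O)(N(O)O)[OH:4]`: call that the first reaction. `C[C:9](=O)[OH:5]` meets `O[CH:7]=[CH2:11]` and ends as `C[C:9](=O)[C@@H:7](O)[CH2:11][OH:5]`: call that the second reaction.

Go through the first reaction atom by atom. The small molecule is plain ethene, with C12 as one of its alkene carbons and H12 as one of the hydrogens on that carbon. The other starting molecule is built round the carbonyl carbon C6, its one carbon atom. C6 has three neighbours: the carbonyl oxygen O4, a hydroxyl group, and a nitrogen that itself bears two hydroxyl groups. C6-C12 forms, joining the ethene carbon to the carbonyl carbon. C12-H12 breaks and O4-H12 forms, which hands H12 from carbon to oxygen. C6-O4 drops to a single bond, and O4 ends as a hydroxyl oxygen. C6 now has four neighbours, and it keeps its original hydroxyl group and its nitrogen group through the whole change. The remaining hydrogens of ethene stay on their carbons. C12 is still doubly bonded to its neighbouring carbon, and the ethene has become a vinyl group on C6. In the calculation the reacting atoms C6, C12, H12 and O4 form a ring of four atoms at the saddle point. New at the end: a carbon bearing a vinyl group, two hydroxyl groups and the nitrogen group. The carbonyl group is gone.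

Now the second reaction. Acetic acid supplies C9, its carbonyl carbon, which carries a methyl group, a doubly bonded oxygen and the hydroxyl oxygen O5. Vinyl alcohol supplies the alkene carbons C7 and C11: C7 bears the hydroxyl group and a hydrogen, and C11 is the methylene end. C9-C7 forms and O5-C11 forms. C9-O5 breaks, taking the hydroxyl group off the acid carbon, and C7-C11 drops to a single bond. O5 keeps its hydrogen throughout and lands on C11 as a hydroxyl group. C9 has three neighbours at the start and three at the end, with C7 in the place of O5, and the acid has turned into a ketone at C9. C7 ends with four different groups around it (C9, its hydroxyl group, its hydrogen and C11), and the drawing gives it a definite configuration. The reacting atoms C9, C7, C11 and O5 form a ring of four atoms at the saddle point. New at the end: a ketone and a carbon chain with a hydroxyl group on each of its two outer carbons past the ketone. The alkene is gone.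

Now across the pair. In each reaction two bonds form, one breaks and one drops to a single bond. Each joins an alkene carbon to a carbonyl carbon through a ring of four atoms. What travels differs: in the first reaction a hydrogen goes from carbon to oxygen, in the second reaction a hydroxyl group goes from carbon to carbon. The alkene survives in the first reaction and the carbonyl group survives in the second reaction. Nitrogen appears in the first reaction alone, and the substituents differ throughout. Reading the labels across the pair, one or more of the bonds that form or break in the first reaction end at a hydrogen atom, in the second reaction none does; both start from two molecules and end as one; the two are paired because their electronic barriers lie within 5.0 kcal/mol, their heavy atoms within three, they share no molecule and are not of one class.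

Back in the drawings, the hydrogens of ethene all sit on carbon and those of its partner all on oxygen, while in the second reaction they sit on the methyl carbon and the hydroxyl oxygen of acetic acid, and on the alkene carbons and the hydroxyl oxygen of vinyl alcohol.

All barriers here stand at ωB97M-V/def2-TZVP on geometries from B3LYP-D3(BJ)/def2-SVP in the gas phase; each barrier is counted from the separated molecules. Zero-point and thermal terms come from a frequency calculation at B3LYP-D3(BJ)/def2-SVP, at 298.15 K.

The first reaction's barrier in kcal/mol: electronic energy 72.2; with zero-point energy 69.8; enthalpy 69.1; free energy (harmonic, 1 atm) 80.9; free energy (low modes after Grimme, 1 M) 79.0.

The barrier of the second reaction, kind by kind, in kcal/mol: 67.3 (electronic energy), 67.3 (with zero-point energy), 66.6 (enthalpy), 79.8 (free energy, harmonic, 1 atm), 77.9 (free energy, low modes after Grimme, 1 M).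

From 1 atm to 1 M both free-energy barriers fall by 1.9 kcal/mol at 298.15 K (RT ln 24.46): in each reaction two molecules become one saddle point. Apart from the standard state, the last step moves the first reaction's barrier by about +0.1 and the second's by about 0.0 kcal/mol: the low modes' treatment after Grimme.

The first reaction's barrier is the higher in both: by 4.9 kcal/mol in electronic energy and by 1.1 kcal/mol in free energy (low modes after Grimme, 1 M), a gap narrower by 3.8 kcal/mol. Zero-point energy gives -2.4, the step to enthalpy 0.0, the step to free energy -1.4 and the last step 0.0 kcal/mol to the first reaction's barrier less the second's; a plus raises the first reaction's barrier against the second's. Of the four steps zero-point energy moves the gap most; that step leads in 57 of every 100 pairs of this kind (a hydrogen at the changing bonds in one reaction alone; both from two molecules to one) chosen as this one is, computed alike, in which one step leads at all. Adding zero-point energy moves the first reaction's barrier by -2.4 and the second reaction's by 0.0 kcal/mol: the first reaction's step is the lower.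

In the ethene as drawn, C12-H12 breaks, and that bond sits at the alkene carbon that C6 attaches to. The drawings show seven bonds to hydrogen at the start of the first reaction and eight at the start of the second. The first reaction has seven modes above 2,500 cm-1 in the two separate molecules and six at the saddle point; the second has eight and eight; in both the first count equals the number of bonds to hydrogen atoms; in the first reaction one bond to hydrogen breaks, C12-H12, and one such mode is missing at the saddle point; in the second reaction none breaks and none is missing. Of the two zero-point steps the modes above 2,500 cm-1 give -4.7 in the first reaction and -0.1 kcal/mol in the second, the lower in the first reaction; all other modes together give +2.3 in the first and +0.1 kcal/mol in the second. As in 67 of 100 pairs of this kind, the reaction with a hydrogen among the atoms whose bonds form or break has the lower zero-point step; this share is counted over all pairs of the kind, and asks only which zero-point step is the lower. The modes above 2,500 cm-1 are the stretches of the bonds to hydrogen; in the first reaction the hydrogen whose bond breaks has no such stretch at the saddle point, and that stretch's zero-point energy comes off the barrier; the modes above 2,500 cm-1 put 4.6 kcal/mol between the two zero-point steps, and all other modes together close 2.2 kcal/mol of that gap again.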